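Look at the board with me and read this step from the structures alone: `COC(=O)[CH:8]=[N+:9]=[N-:1].Fc1ccc(C[C:3]#[CH:5])cc1>>COC(=O)[C@H:8]1[N:9]=[N:1][CH:5]=[C:3]1Cc1ccc(F)cc1`.

What was the forecaster's first thought? The forecaster pictured a three-atom dipole adding across the triple bond to close a five-membered ring with two nitrogens.

The step drawn here, read from left to right, is a 1,3-dipolar cycloaddition of a diazo compound to an alkyne.

Partner A is `COC(=O)[CH:8]=[N+:9]=[N-:1]`, which bears N1, C8 and N9, and partner B is `[CH:5]#[C:3]Cc1ccc(F)cc1`, which bears C3 and C5.

You can read the rest off the drawing. C8 carries the ester group and a hydrogen. C3 is joined to a methylene group that bears a fluorinated benzene ring, and C5 carries a hydrogen. Two bonds form, C8-C3 and N1-C5, and the ring closes through them. In the product, C3 and C5 are joined by a double bond, and so are N9 and N1, while C8-N9 has dropped from a double to a single bond.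

What would you make of the ester? The forecaster reasoned that the ester on C8 would draw electron density, and mistakenly took this to leave the dipole electrophilic at carbon and nucleophilic at N1, though the nucleophilic end of a diazo compound is the carbon. On that premise, it reasoned that the main orbital flow should run from the alkyne into the dipole, with the ester helping the carbon end. From that, C8-C3 was expected to run ahead of N1-C5. The forecaster expected the distance for C8-C3 to come out clearly shorter than that for N1-C5 at the transition state. The forecaster judged the alkyne unactivated, and it expected a barrier in the range usual for an ester-bearing diazo compound adding to a simple alkyne. The forecaster concluded that both forming bonds would still be long and the alkyne only slightly bent at the transition state, which would put it early on the path.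

Now turn to the calculation. It locates a saddle point with a single imaginary frequency of 490i cm-1, and the path has a single stage.

Where do the two new bonds settle once the ring is closed? There you meet C8-C3 at 1.51 Å at the product end of the path and N1-C5 at 1.42 Å.

And at the saddle point? The optimised structure has C8-C3 at 2.26 Å at the transition state. The forecast of 2.25 Å for C8-C3 turned out 0.01 Å too short, which counts as a hit. Next comes N1-C5 at 2.19 Å. For the carbon-nitrogen distance, the forecast of 2.50 Å for N1-C5 turned out 0.31 Å too long. The guess that C8-C3 would be clearly shorter than N1-C5 did not hold. In the motion across the saddle point, C8-C3 makes up 58% of the stretching of the two forming bonds in the imaginary mode, while N1-C5 makes up 42% of the stretching of the two forming bonds in the imaginary mode.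

What does it cost to get there? The level is ωB97M-V/def2-TZVP//B3LYP-D3(BJ)/def2-SVP in the gas phase, the energies are given in electronic energy with zero-point energy and a barrier is counted from the separated molecules, unless something else is named. Bringing the two molecules into their saddle-point shapes has a price, and the electronic distortion energy of partner A at B3LYP-D3(BJ)/def2-SVP in the gas phase, 22.1 kcal/mol, is larger than that of partner B, 11.1 kcal/mol. Against that stands an electronic interaction energy of -21.2 kcal/mol between the two distorted partners at the transition state at B3LYP-D3(BJ)/def2-SVP in the gas phase.

How do the frontier orbitals line up? The gap from the HOMO of partner B to the LUMO of partner A at B3LYP-D3(BJ)/def2-SVP, 4.7 eV, is smaller than the gap from the HOMO of partner A to the LUMO of partner B at B3LYP-D3(BJ)/def2-SVP, 6.2 eV.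

So how high is the pass? One figure is an 11.9 kcal/mol barrier in electronic energy above the separated molecules at B3LYP-D3(BJ)/def2-SVP in the gas phase. The figure to keep in mind is an 18.5 kcal/mol barrier in electronic energy with zero-point energy above the separated molecules at ωB97M-V/def2-TZVP//B3LYP-D3(BJ)/def2-SVP in the gas phase. The blind forecast of 17.5 kcal/mol for the barrier in electronic energy with zero-point energy above the separated molecules at ωB97M-V/def2-TZVP//B3LYP-D3(BJ)/def2-SVP in the gas phase turned out 1.0 kcal/mol too low, which counts as a hit.

What waits beyond the pass? The calculation gives a -45.9 kcal/mol reaction energy in electronic energy with zero-point energy between the separate, relaxed molecules of the two sides at ωB97M-V/def2-TZVP//B3LYP-D3(BJ)/def2-SVP in the gas phase.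

One question remains: how far have the bonds come at the saddle point? By bond order is meant the Wiberg bond order in the IAO basis, by charge the IAO charge, at B3LYP-D3(BJ)/def2-SVP. The bond order of C8-C3 at the transition state, 0.30, and that of N1-C5, 0.32, are about the same. The bonds already present in the partners carry a bond order of 1.24 for C8-N9 at the transition state, a bond order of 2.52 for C3-C5 and a bond order of 2.30 for N9-N1. Counted along the path, C8-C3 has made 30% of its change in bond order, and N1-C5 has made 29% of its change in bond order. At the transition state, C8-C3 and N1-C5 are about equally far along, with a synchronicity of 0.97 at the transition state. The two forming bonds have made 29% of their change in bond order on average at the transition state. The blind forecast that the transition state would be early holds: the transition state is early.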